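`CC[N:9]=[N+:3]=[N-:2].c1ccc(C[C:4]#[CH:7])nc1>>CC[n:9]1[n:3][n:2][cH:7][c:4]1Cc1ccccn1`

`C[N:9]=[N+:3]=[N-:2].c1ccc(C[C:4]#[CH:7])nc1>>C[n:9]1[n:3][n:2][cH:7][c:4]1Cc1ccccn1`

Each of the two reactions drawn here, read from left to right, is a 1,3-dipolar cycloaddition of an azide to an alkyne.

In both the ethyl member and the methyl member the alkyne is the same molecule: a pyridine ring whose carbon next to the ring nitrogen carries a methylene group, which links it to C4 of the terminal triple bond C4-C7. C7 is the end carbon and bears one hydrogen. The partner is an alkyl azide, a chain of three nitrogens in which N9 carries the alkyl group, the central N3 has a formal positive charge and the end atom N2 a formal negative charge. The same two bonds form in both reactions: N9-C4 and N2-C7. No bond breaks as drawn; N9-N3, N3-N2 and C4-C7 stay on as bonds of the new ring. The one group that is changed is the alkyl group on N9: ethyl in the ethyl member, methyl in the methyl member. It sits directly on an atom that receives a new bond. Each product is a triazole, a ring of five atoms running N9, N3, N2, C7, C4, with three nitrogens and two carbons. In it the alkyl group on N9 and the pyridylmethyl substituent on C4 stand on neighbouring ring atoms, and C7 keeps its hydrogen.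

The barriers are told in electronic energy, in the gas phase; a barrier means, for both members, the height above the separated molecules; one set of geometries, from B3LYP-D3(BJ)/def2-SVP, serves both levels; a gap is called only where it is larger than 1.0 kcal/mol. For the ethyl member the barrier at M06-2X/def2-TZVP is 20.5 kcal/mol, for the methyl member it is 21.6 kcal/mol: the ethyl member has the lower one, by 1.1 kcal/mol. The ethyl member's barrier stands at 17.5 kcal/mol and the methyl member's at 18.7 kcal/mol at ωB97M-V/def2-TZVP; the gap is 1.2 kcal/mol, and the lower barrier is the ethyl member's. Set against M06-2X/def2-TZVP, ωB97M-V/def2-TZVP moves the ethyl member's barrier by -3.0 kcal/mol and the methyl member's by -2.9 kcal/mol; the gap, the methyl member's barrier less the ethyl member's, goes from +1.1 kcal/mol to +1.2 kcal/mol: a move of 0.1 kcal/mol. For the 420 pairs counted in this class, which 327 reactions make up, a gap moves by 0.1 kcal/mol in the median where a barrier moves by 2.6 kcal/mol (sizes alone), and by 0.3 kcal/mol or less in eight pairs of ten; counted over the 229 pairs whose gap is called at M06-2X/def2-TZVP: the same order at ωB97M-V/def2-TZVP in 217, the other order in none, too close to call in 12; the count holds this pair too. For a further pair of this class, the gap at ωB97M-V/def2-TZVP is usually found within 0.3 kcal/mol of the gap at M06-2X/def2-TZVP; a barrier by itself moves by 2.6 kcal/mol in the median, at least twice as far as a gap (0.1 kcal/mol); these numbers are on the change of level alone, not on how true either level is. Worked on this pair: a move of 0.1 kcal/mol, within the 0.3 kcal/mol that eight of ten keep; the order of the two holds, with the ethyl member the lower at M06-2X/def2-TZVP as at ωB97M-V/def2-TZVP.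

How often such an estimate holds was counted on some computed cases of the class; for further cases it may hold less often.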